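`COC(=O)C[C:7]1([C:8](C)=O)[CH:1]=[CH:6][CH:3]=[CH:4]1>>COC(=O)C[C:7]1=[CH:4][CH:3]=[CH:6][C@@H:1]1[C:8](C)=O`

`COC(OC)[C:7]1([C:8](C)=O)[CH:1]=[CH:6][CH:3]=[CH:4]1>>COC(OC)[C:7]1=[CH:4][CH:3]=[CH:6][C@H:1]1[C:8](C)=O`

The two reactions shown share their class: either one, taken from left to right as drawn, is a [1,5]-sigmatropic shift of an acyl group around a cyclopentadiene ring.

Both the (methoxycarbonyl)methyl member and the dimethoxymethyl member are built on a five-membered carbon ring of C7, C1, C6, C3 and C4, and both carry an acetyl group whose carbonyl carbon is C8. On the left-hand side of each reaction stands a cyclopentadiene in which C7 is the saturated ring carbon: it bears C8 and the varied group, and the ring double bonds are C1-C6 and C3-C4. On the right-hand side stands an isomer in which C8 is attached to C1, which is now the saturated ring carbon, and C7 bears the varied group alone. In both reactions the C8-C1 bond forms and the C8-C7 bond breaks. C7-C4 and C6-C3 each rise to a double bond; C1-C6 and C3-C4 each drop to a single bond. The one changed group stands on C7 on both sides, on an atom whose bonds change. In the (methoxycarbonyl)methyl member it is a methylene carbon bearing a methyl ester; in the dimethoxymethyl member it is a carbon bearing one hydrogen and two methoxy groups.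

What is compared throughout is the reaction energy at B3LYP-D3(BJ)/def2-SVP in the gas phase; two reaction energies within 1.0 kcal/mol of each other are too close to call; otherwise the more negative one is named as the lower; either member's reaction energy is a difference between the reactant and the product, each at its lowest located minimum: right-hand side less left-hand side; neither kind of energy has structures of its own: structures and harmonic frequencies are those of B3LYP-D3(BJ)/def2-SVP; the zero-point-corrected energy of a molecule is its electronic energy together with what its harmonic vibrations hold at absolute zero.

Taken in electronic energy, the reaction energy is -1.3 kcal/mol in the (methoxycarbonyl)methyl member's case and -3.3 kcal/mol in the dimethoxymethyl member's; the difference comes to 2.0 kcal/mol, and the lower value belongs to the dimethoxymethyl member.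

For the reaction energy in the zero-point-corrected energy the calculation returns -1.4 kcal/mol for the (methoxycarbonyl)methyl member and -3.1 kcal/mol for the dimethoxymethyl member, so that the dimethoxymethyl member lies 1.7 kcal/mol lower.

The dimethoxymethyl member's reaction energy less the (methoxycarbonyl)methyl member's equals the energy of an exchange on paper, in which the dimethoxymethyl member's reaction runs forwards and the (methoxycarbonyl)methyl member's backwards.

The (methoxycarbonyl)methyl member's reaction energy shifts by -0.1 kcal/mol between electronic energy and the zero-point-corrected energy; the dimethoxymethyl member's shifts by +0.2 kcal/mol; that takes the difference from -2.0 kcal/mol to -1.7 kcal/mol: a change of 0.3 kcal/mol.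

Within the class (126 counted pairs from 121 reactions), by size, reaction energies shift by 0.2 kcal/mol in the median and differences change by 0.1 kcal/mol; eight in ten differences change by no more than 0.2 kcal/mol; for the 60 pairs that can be ranked in electronic energy, the ranking in the zero-point-corrected energy is the same in 56, reversed in none and too close to call in 4; this pair was itself counted.

On a further pair from this class, the difference in electronic energy is kept as the estimate in the zero-point-corrected energy, with 0.2 kcal/mol either way covering eight cases out of ten; the lower member stays the lower in 56 of 60 pairs that can be ranked; the 0.1 kcal/mol of a difference compares with 0.2 kcal/mol for a reaction energy on its own: at least double; whether the harmonic treatment is right in itself, these counts do not say.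

In this pair the difference changes by 0.3 kcal/mol, outside the rule's 0.2 kcal/mol; and the dimethoxymethyl member keeps the lower reaction energy from electronic energy to the zero-point-corrected energy.

How often such an estimate holds was counted on some computed cases of the class; for further cases it may hold less often.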